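Before any number, what do the drawings themselves settle? In `[CH2:6]=[CH:7][O:5][CH2:2][C:4](=[CH2:8])O[Si](C)(C)C` and `[CH2:6]=[CH:7][O:5][CH2:2][C:4](=[CH2:8])CO` the skeleton is the same: C2 carries O5, O5 carries the vinyl unit C7 and C6, and C2 is bonded to C4, which holds the methylene end C8 through a double bond. C6-C8 forms and O5-C2 breaks, while C7-O5 and C2-C4 rise to double bonds and C6-C7 and C4-C8 drop to single bonds. The six reacting atoms form a ring, in a boat transition state. One thing differs, the group on C4. The trimethylsiloxy group joins C4 through its oxygen, and the hydroxymethyl group joins it through a methylene carbon. C4 itself forms and breaks no bond, but it is bonded to C2 and C8, the atoms that lose and gain one.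

What could be inferred from this alone? The forecaster reasoned that C8 would have to act as a nucleophile toward C6, a premise that is probably mistaken, since in the usual picture of this rearrangement C6, the far carbon of the vinyl ether, is the nucleophilic partner. On that premise, it expected an oxygen attached directly to C4 to enrich the C4-C8 double bond and ease formation of C6-C8. It also expected that oxygen to stabilise the enol-ether character developing along C2-C4. The forecaster judged the trimethylsiloxy group to be such a donor, and it expected a noticeable effect on the boat barrier. The forecaster reasoned that the hydroxymethyl group would offer no such conjugation across its methylene. The forecaster expected the trimethylsiloxy member to have the lower barrier, and it guessed a size for the gap.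

As for the energies, the level is ωB97M-V/def2-TZVP//B3LYP-D3(BJ)/def2-SVP in the gas phase and the energies are given in electronic energy, unless something else is named; a barrier is counted from the reactant at its lowest located minimum. The blind forecast that the trimethylsiloxy member would have the lower barrier does not hold: the barrier in electronic energy above the reactant at its lowest located minimum at ωB97M-V/def2-TZVP//B3LYP-D3(BJ)/def2-SVP in the gas phase for the trimethylsiloxy member, 38.3 kcal/mol, is higher than that for the hydroxymethyl member, 36.8 kcal/mol. On the size of the gap, the blind forecast of 2.0 kcal/mol for the gap by which the trimethylsiloxy member would lie below the other, both barriers taken in electronic energy above the reactant at its lowest located minimum at ωB97M-V/def2-TZVP//B3LYP-D3(BJ)/def2-SVP in the gas phase, came out 3.5 kcal/mol too large. Side by side, the barrier in electronic energy above the reactant at its lowest located minimum at ωB97M-V/def2-TZVP//B3LYP-D3(BJ)/def2-SVP in the gas phase of the trimethylsiloxy member lies 1.5 kcal/mol above that of the hydroxymethyl member.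

A barrier is one number, and it leaves open what happens at the saddle points. C4 is bonded to C2, and C2 carries the breaking bond. What length has O5-C2 reached? O5-C2 at the transition state of the hydroxymethyl member, 1.99 Å, is longer than that bond at the transition state of the trimethylsiloxy member, 1.95 Å. C8, the other neighbour of C4, is where the new bond closes. How far has C6-C8 come, and how far has O5-C2 gone? By bond order is meant the Wiberg bond order in the IAO basis, at B3LYP-D3(BJ)/def2-SVP. The two members are about the same in the C6-C8 distance, the share of its change in bond order that C6-C8 has made and the share of its change in bond order that O5-C2 has made, all at the transition state. That leaves the balance inside each transition state. At the transition state of the trimethylsiloxy member, C6-C8 is less advanced than O5-C2, and O5-C2 is further along than C6-C8 at the transition state of the hydroxymethyl member. Along the path, the transition state is central in both members.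

Where does the step end, in `C=C(CCC=O)O[Si](C)(C)C` and `C=C(CO)CCC=O`? The reaction energy in electronic energy between the separate, relaxed molecules of the two sides at ωB97M-V/def2-TZVP//B3LYP-D3(BJ)/def2-SVP in the gas phase for the hydroxymethyl member, -19.1 kcal/mol, is higher than that for the trimethylsiloxy member, -20.2 kcal/mol. Does the ordering of the barriers depend on the energy method? The barrier in electronic energy above the reactant at its lowest located minimum at B3LYP-D3(BJ)/def2-SVP in the gas phase for the hydroxymethyl member, 30.5 kcal/mol, is lower than that for the trimethylsiloxy member, 32.2 kcal/mol.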